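The left side of `COC(=O)Cc1cc[c:1](-[c:5]2[n:3][o:8][c:4](=O)[o:9]2)s1>>COC(=O)Cc1cc[c:1]([N:3]=[C:5]=[O:9])s1.O=[C:4]=[O:8]` holds a five-membered dioxazolone ring, joined through C5 to C1 of a thiophene. C1 stands next to the ring sulfur, and the other carbon beside that sulfur bears a methylene group that leads to a methyl ester. Within the dioxazolone, C5 has N3 and O9 as ring neighbours, N3 is bonded to O8, and C4 lies between O8 and O9 and carries the carbonyl oxygen. Comparing the two sides, C1-N3 forms, while C1-C5, N3-O8 and C4-O9 break. C5-O9 rises to a double bond, as does O8-C4. C4 leaves with O8 and the carbonyl oxygen as carbon dioxide, and the thiophene keeps N3, C5 and O9 as an isocyanate on C1.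

As drawn, from left to right, this step is a loss of carbon dioxide from a dioxazolone to an isocyanate (the Lossen type).

The saddle point of this step and the minima on both sides were optimised at B3LYP-D3(BJ)/def2-SVP in gas phase. Every other level discussed here is a single point on those geometries. What barrier and what reaction energy does each level give, and how far does each barrier lie from the value at the geometries' own level?

What follows is electronic energy at B3LYP-D3(BJ)/def2-SVP in the gas phase, with each barrier counted from the reactant at its lowest located minimum, wherever nothing else is named. For the step as drawn, the calculation arrives at a barrier of 39.9 kcal/mol in electronic energy above the reactant at its lowest located minimum at B3LYP-D3(BJ)/def2-SVP in the gas phase. The same step carries a -39.2 kcal/mol reaction energy in electronic energy between the separate, relaxed molecules of the two sides at B3LYP-D3(BJ)/def2-SVP in the gas phase.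

A change of basis set comes next. A second basis set brings a barrier of 38.6 kcal/mol in electronic energy above the reactant at its lowest located minimum at B3LYP-D3(BJ)/6-31G(d)//B3LYP-D3(BJ)/def2-SVP in the gas phase, and from B3LYP-D3(BJ)/def2-SVP to B3LYP-D3(BJ)/6-31G(d)//B3LYP-D3(BJ)/def2-SVP the barrier, counted from the reactant at its lowest located minimum, falls by 1.3 kcal/mol; both barriers are in electronic energy in the gas phase. Beside that barrier stands a -34.1 kcal/mol reaction energy in electronic energy between the separate, relaxed molecules of the two sides at B3LYP-D3(BJ)/6-31G(d)//B3LYP-D3(BJ)/def2-SVP in the gas phase. A third basis set yields a barrier of 36.0 kcal/mol in electronic energy above the reactant at its lowest located minimum at B3LYP-D3(BJ)/def2-TZVP//B3LYP-D3(BJ)/def2-SVP in the gas phase, and from B3LYP-D3(BJ)/def2-SVP to B3LYP-D3(BJ)/def2-TZVP//B3LYP-D3(BJ)/def2-SVP the barrier, counted from the reactant at its lowest located minimum, falls by 3.9 kcal/mol; both barriers are in electronic energy in the gas phase. For the two sides of the step, this single point has a -42.6 kcal/mol reaction energy in electronic energy between the separate, relaxed molecules of the two sides at B3LYP-D3(BJ)/def2-TZVP//B3LYP-D3(BJ)/def2-SVP in the gas phase.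

Three further single points keep that third basis set and change the functional. The first of them brings a barrier of 44.7 kcal/mol in electronic energy above the reactant at its lowest located minimum at PBE0-D3(BJ)/def2-TZVP//B3LYP-D3(BJ)/def2-SVP in the gas phase, and from B3LYP-D3(BJ)/def2-SVP to PBE0-D3(BJ)/def2-TZVP//B3LYP-D3(BJ)/def2-SVP the barrier, counted from the reactant at its lowest located minimum, rises by 4.8 kcal/mol; both barriers are in electronic energy in the gas phase. Its companion figure for the two sides is a -34.5 kcal/mol reaction energy in electronic energy between the separate, relaxed molecules of the two sides at PBE0-D3(BJ)/def2-TZVP//B3LYP-D3(BJ)/def2-SVP in the gas phase. The second yields a barrier of 48.2 kcal/mol in electronic energy above the reactant at its lowest located minimum at M06-2X/def2-TZVP//B3LYP-D3(BJ)/def2-SVP in the gas phase, and from B3LYP-D3(BJ)/def2-SVP to M06-2X/def2-TZVP//B3LYP-D3(BJ)/def2-SVP the barrier, counted from the reactant at its lowest located minimum, rises by 8.3 kcal/mol; both barriers are in electronic energy in the gas phase. With it comes a -37.6 kcal/mol reaction energy in electronic energy between the separate, relaxed molecules of the two sides at M06-2X/def2-TZVP//B3LYP-D3(BJ)/def2-SVP in the gas phase. The third arrives at a barrier of 43.5 kcal/mol in electronic energy above the reactant at its lowest located minimum at ωB97M-V/def2-TZVP//B3LYP-D3(BJ)/def2-SVP in the gas phase, and from B3LYP-D3(BJ)/def2-SVP to ωB97M-V/def2-TZVP//B3LYP-D3(BJ)/def2-SVP the barrier, counted from the reactant at its lowest located minimum, rises by 3.6 kcal/mol; both barriers are in electronic energy in the gas phase. The series closes with a -35.8 kcal/mol reaction energy in electronic energy between the separate, relaxed molecules of the two sides at ωB97M-V/def2-TZVP//B3LYP-D3(BJ)/def2-SVP in the gas phase.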